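The bonds to be made and broken are read from the labelled reaction: `N#Cc1cccc([C:3]#[N+:7][N-:4][CH:9]=[CH2:6])c1>>N#Cc1cccc([C:3]2=[N:7][N:4]=[CH:9][CH2:6]2)c1`. The step drawn here, read from left to right, is a 1,5-electrocyclisation of an N-vinyl nitrile imine. On the left stands an open chain of five labelled atoms, running C3, N7, N4, C9, C6. C3 is the carbon of the nitrile imine unit; a triple bond joins it to N7, and its other neighbour is a benzene ring. That ring carries a cyano group meta to C3, and neither the ring nor the cyano group has a labelled atom. N7 bears the formal positive charge; N4, joined to it by a single bond, bears the formal negative charge. N4 holds the vinyl group through C9: C9 carries one hydrogen and a double bond to C6, and C6 is the methylene end of the chain, with two hydrogens. C3 and C6, the two ends of the chain, share no bond in the reactant. One bond forms in this step, C3-C6, and it closes the chain. No bond breaks outright; the remaining changes are changes of order. C9-C6 drops to a single bond, N4-C9 rises to a double bond, and C3-N7, triple on the left, is a double bond on the right. N4-N7 is drawn as a single bond on both sides. The product is a neutral five-membered ring with two adjacent nitrogen atoms, and C6 is now its methylene member, bonded to both C3 and C9. Barriers from the reactant at its lowest located minimum, in electronic energy, in the gas phase, on geometries optimised at B3LYP-D3(BJ)/def2-SVP. From B3LYP-D3(BJ)/def2-SVP to B3LYP-D3(BJ)/def2-TZVP this step's barrier goes from 17.6 kcal/mol to 16.3 kcal/mol: by -1.3 kcal/mol. In its class, 52 steps computed alike, the same change comes to -1.1 kcal/mol in the median and to between -1.4 kcal/mol and -0.9 kcal/mol in eight of ten: this step lies inside that span. In eight of ten or more of these steps the class's median, added to the barrier at B3LYP-D3(BJ)/def2-SVP, gave the barrier at B3LYP-D3(BJ)/def2-TZVP to within 0.3 kcal/mol: on a next step of the class computed alike allow for that much. For this step the sum is 16.5 kcal/mol and the barrier at B3LYP-D3(BJ)/def2-TZVP 16.3 kcal/mol: 0.2 kcal/mol apart, within the allowance; taken as it is, the barrier at B3LYP-D3(BJ)/def2-SVP misses that at B3LYP-D3(BJ)/def2-TZVP by 1.3 kcal/mol; this step is one of the 52 steps counted.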